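Start with what is drawn. The reactant `C[NH:8][C@H:2](C#N)[CH2:3]O` has a secondary amine nitrogen, N8, carrying a methyl group and a hydrogen. N8 is bonded to C2, and C2 bears a hydrogen, a cyano group and the hydroxymethyl carbon C3. In the product `C[NH+:8]([CH2:3]O)[CH-:2]C#N` the hydroxymethyl group stands on nitrogen. Two bonds change: N8-C3 forms and C2-C3 breaks. As drawn, N8 ends with four substituents and a positive formal charge, and C2 keeps its hydrogen and cyano group and takes a negative formal charge. C3 moves from one atom to its direct neighbour.

What would one make of this with the structures alone? The forecaster reasoned that a neutral molecule would be turned into a species with separated charges and nothing around it to steady them. It reasoned that a strong carbon-carbon bond would be traded for a weaker carbon-nitrogen bond, and that C3 would have to pass through a bridged position between C2 and N8. The forecaster concluded that the barrier should be beyond thermal reach. The forecaster argued that the product should lie high above the reactant, so the transition state should come late. It reasoned that the carbon-carbon bond would have to stretch before the nitrogen lone pair could reach C3, so the break was expected to run before the new bond. The forecaster pictured one continuous migration, which should pass in one stage with no intermediate.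

Now to the computed path, walked from the reactant end. Two conventions come in here: energies are given in electronic energy at B3LYP-D3(BJ)/def2-SVP in the gas phase, unless something else is named, and a barrier is counted from the minimum at the reactant end of the path. Also, by bond order is meant the Wiberg bond order in the IAO basis.

The place to look at the start is the distance from C3 to each of its two partners. In the calculation, 1% into the stretch of the path in which the bonds change, the electronic energy at B3LYP-D3(BJ)/def2-SVP in the gas phase stands at 24.6 kcal/mol above the minimum at the reactant end of the path; N8-C3 is 2.43 Å long (bond order 0.03), C2-C3 is 1.78 Å long (0.87).

Next, watch the same two distances once C3 has moved across toward nitrogen, and set the bond orders beside the lengths. At that stage, 76% into that stretch the energy stands at 84.3 kcal/mol; N8-C3 is 1.89 Å long (bond order 0.62), C2-C3 is 2.28 Å long (0.11).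

Where on this stretch is the top of the hill? According to the calculation, the transition state lies at 66% of the stretch of the path in which the bonds change. On its position: the blind forecast that the transition state would be late does not hold: judged by how far the bond changes have come, the transition state is central.

How do the two bonds stand at that top? There, C2-C3 is further along than N8-C3 at the transition state. Turning to the sequence over the whole path, the blind forecast that C2-C3 would change before N8-C3 along the path has the numbers leaning in its favour: they put C2-C3 ahead, though not by enough on every measure for a firm call. The forecast that the path would run in one stage holds: the path runs in one stage.

That leaves the height of the climb. The path itself shows a barrier in electronic energy above the minimum at the reactant end of the path at B3LYP-D3(BJ)/def2-SVP in the gas phase that comes to 89.2 kcal/mol. Energies recomputed on the same geometries yield a barrier in electronic energy above the minimum at the reactant end of the path at ωB97M-V/def2-TZVP//B3LYP-D3(BJ)/def2-SVP in the gas phase that comes to 94.9 kcal/mol. As for the number put forward from the structures alone, the blind forecast of 56.0 kcal/mol for the barrier in electronic energy above the minimum at the reactant end of the path at B3LYP-D3(BJ)/def2-SVP in the gas phase came out 33.2 kcal/mol too low.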